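In `CC[CH:7]=[N+:5]=[N-:1]` the carbon C7 carries an ethyl group and one hydrogen and is bonded to the central nitrogen N5, which bears a formal positive charge; the terminal nitrogen N1 bears a formal negative charge. In `C[C:9]#[C:4]c1cccnc1` the two alkyne carbons carry different groups: C9 holds a methyl group, and C4 holds a pyridine ring, attached through one of its ring carbons. The drawing joins the two molecules end to end: `CC[CH:7]=[N+:5]=[N-:1].C[C:9]#[C:4]c1cccnc1>>CC[C@@H:7]1[N:5]=[N:1][C:4](c2cccnc2)=[C:9]1C`.

The step drawn here, read from left to right, is a 1,3-dipolar cycloaddition of a diazo compound to an alkyne.

Two bonds form, C7-C9 and N1-C4. The methyl-bearing carbon thus meets C7, and the pyridine-bearing carbon meets the terminal nitrogen. C7-N5 drops to a single bond, and the alkyne's carbon-carbon triple bond is drawn as a double bond in the product. In the transition state the reacting atoms form a ring of five atoms.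

One saddle point can be quoted with several numbers, each of them correct for its own setting. How high does this one lie? How far does its height move when the same structures are taken to another level of theory? And how far does it move when a solvent model surrounds them?

The level is ωB97M-V/def2-TZVP//B3LYP-D3(BJ)/def2-SVP in the gas phase, the energies are given in electronic energy and a barrier is counted from the separated molecules, unless something else is named. For this saddle point the calculation arrives at a barrier of 16.2 kcal/mol in electronic energy above the separated molecules at ωB97M-V/def2-TZVP//B3LYP-D3(BJ)/def2-SVP in the gas phase.

Take the level of theory next, with every geometry left untouched. Level after level on the same structures (the saddle point and the minima on both sides, from B3LYP-D3(BJ)/def2-SVP), the barrier in electronic energy above the separated molecules in the gas phase reads 12.8 kcal/mol at B3LYP-D3(BJ)/def2-SVP, 14.9 kcal/mol at B3LYP-D3(BJ)/def2-TZVP, 16.4 kcal/mol at ωB97X-D/6-311+G(d,p) and 16.2 kcal/mol at ωB97M-V/def2-TZVP. Against the level of the geometries themselves, going from B3LYP-D3(BJ)/def2-SVP to B3LYP-D3(BJ)/def2-TZVP//B3LYP-D3(BJ)/def2-SVP, in electronic energy in the gas phase, raises the barrier, counted from the separated molecules, by 2.1 kcal/mol. With the same reference point, going from B3LYP-D3(BJ)/def2-SVP to ωB97X-D/6-311+G(d,p)//B3LYP-D3(BJ)/def2-SVP, in electronic energy in the gas phase, raises the barrier, counted from the separated molecules, by 3.6 kcal/mol.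

Solvent comes last, with two solvents and two continuum models for each. For the first solvent, the barrier, counted from the separated molecules, moves by 0.1 kcal/mol on the way from the gas phase into a conductor-like polarizable continuum model of acetonitrile, at B3LYP-D3(BJ)/def2-SVP, in electronic energy: the two values count as about the same. Its second model gives this result: the barrier, counted from the separated molecules, moves by 0.1 kcal/mol on the way from the gas phase into the SMD (solvation model based on density) continuum model of acetonitrile, at B3LYP-D3(BJ)/def2-SVP, in electronic energy: the two values count as about the same. Turning to the other solvent, the barrier, counted from the separated molecules, moves by 0.2 kcal/mol on the way from the gas phase into a conductor-like polarizable continuum model of toluene, at B3LYP-D3(BJ)/def2-SVP, in electronic energy: the two values count as about the same. Its second model completes the set: the barrier, counted from the separated molecules, moves by 0.6 kcal/mol on the way from the gas phase into the SMD (solvation model based on density) continuum model of toluene, at B3LYP-D3(BJ)/def2-SVP, in electronic energy: the two values count as about the same.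

Where does the step lead? The product `CC[C@@H:7]1[N:5]=[N:1][C:4](c2cccnc2)=[C:9]1C` is a ring of five atoms as drawn, with a double bond between N5 and N1 and another between C4 and C9, while C7 keeps its ethyl group and its hydrogen.

The step has a reaction energy that comes to -49.3 kcal/mol in electronic energy between the minima at the two ends of the path at B3LYP-D3(BJ)/def2-SVP in the gas phase.

It has a reaction energy that comes to -53.6 kcal/mol in electronic energy between the minima at the two ends of the path at ωB97M-V/def2-TZVP//B3LYP-D3(BJ)/def2-SVP in the gas phase.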